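Which groups sit on or next to the reacting atoms? The reaction as drawn for the trifluoromethyl member is `O=c1o[cH:6][c:1](C(F)(F)F)[cH:7][cH:2]1.c1csc([C:8]#[CH:9])c1>>O=C1O[C@H:6]2[C:1](C(F)(F)F)=[CH:7][C@@H:2]1[C:8](c1cccs1)=[CH:9]2`. The ring of `O=c1[cH:2][cH:7][c:1](C(F)(F)F)[cH:6]o1` is six-membered. Going round it from the ring oxygen, one meets C6, C1, C7, C2 and the carbonyl carbon. C6 carries the ring oxygen and one hydrogen, while C2 sits beside the carbonyl carbon. The partner `[CH:9]#[C:8]c1cccs1` ends in a carbon with one hydrogen, C9, and its other alkyne carbon, C8, carries the thiophene ring.

Which bonds must change? Two bonds form, C2-C8 and C6-C9, and no bond breaks. In `O=C1O[C@@H:6]2[CH:9]=[C:8](c3cccs3)[C@H:2]1[CH:7]=[C:1]2C(F)(F)F` the ring is bridged by C8 and C9, with a double bond drawn between C1 and C7 and another between C8 and C9.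

What differs from member to member? Only the group on C1, which stands beside C6 and is parted from C2 by C7. The alkyne is the same throughout. The trifluoromethyl and methyl members bind their group to C1 through carbon, as in `C[c:1]1[cH:7][cH:2]c(=O)o[cH:6]1`. The methoxy member binds it through oxygen, as in `CO[c:1]1[cH:7][cH:2]c(=O)o[cH:6]1`, and the fluoro member has fluorine itself on C1, as in `O=c1ccc(F)co1`.

What might the group do to the barrier? The forecaster reasoned that the lactone ring would be an electron-poor diene facing a modestly electron-rich alkyne. It reasoned that the barrier should fall as the diene became more electron-poor. Donors should raise it by feeding density into C6, the carbon that would receive C9. The forecaster expected that the trifluoromethyl group would drain density from C6 and give the lowest barrier. Fluorine should also activate the diene, but its lone pairs should partly offset that. The methyl group was expected to come next as a weak donor. Methoxy should be the strongest donor of the set and should feed straight into C6, so it should give the highest barrier. The forecaster judged that the barriers would rise from the trifluoromethyl member through the fluoro and methyl members to the methoxy member.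

How high are the barriers? The level is ωB97M-V/def2-TZVP//B3LYP-D3(BJ)/def2-SVP in the gas phase and the energies are given in electronic energy, unless something else is named; a barrier is counted from the separated molecules. The blind forecast that the barriers would rise in the order the trifluoromethyl member, the fluoro member, the methyl member and the methoxy member stays open: the calculation does not settle it: in rising order of the barrier in electronic energy above the separated molecules at ωB97M-V/def2-TZVP//B3LYP-D3(BJ)/def2-SVP in the gas phase: the methoxy member, 24.0 kcal/mol, and the trifluoromethyl member, 24.6 kcal/mol, and the methyl member, 24.9 kcal/mol, and the fluoro member, 25.0 kcal/mol, about the same. The series spans a range of 1.0 kcal/mol between the lowest and the highest value of the barrier in electronic energy above the separated molecules at ωB97M-V/def2-TZVP//B3LYP-D3(BJ)/def2-SVP in the gas phase in the series.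

Does the reaction energy change along with the barrier from member to member? In rising order of the reaction energy in electronic energy between the separate, relaxed molecules of the two sides at ωB97M-V/def2-TZVP//B3LYP-D3(BJ)/def2-SVP in the gas phase: the methoxy member, -46.1 kcal/mol; the fluoro member, -43.3 kcal/mol; the methyl member, -41.7 kcal/mol; the trifluoromethyl member, -40.6 kcal/mol.

Where do the two new bonds stand at the transition state? Take the bond that joins the carbonyl side of the ring to the thiophene-bearing carbon. In rising order of the length of C2-C8 at the transition state: the methyl member, 2.93 Å; the methoxy member, 3.09 Å; the fluoro member, 3.16 Å; the trifluoromethyl member, 3.25 Å. The bond on the side of the ring oxygen comes next. The optimised structures show C6-C9 measuring 1.85 Å at the transition state of the trifluoromethyl member and C6-C9 measuring 1.90 Å at the transition state of the methyl member. The remaining pair shows C6-C9 measuring 1.92 Å at the transition state of the methoxy member and C6-C9 measuring 1.87 Å at the transition state of the fluoro member.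

How far has each bond come in its bonding? The bond orders are of Wiberg's kind, in the IAO basis, at B3LYP-D3(BJ)/def2-SVP. C2-C8 has covered 10% of the way to its product bond order at the transition state of the trifluoromethyl member, and C6-C9 has covered 55% of the way to its product bond order. Next, C2-C8 has covered 13% of the way to its product bond order at the transition state of the methyl member, and C6-C9 has covered 51% of the way to its product bond order. With oxygen on the ring carbon, C2-C8 has covered 11% of the way to its product bond order at the transition state of the methoxy member, and C6-C9 has covered 49% of the way to its product bond order. With fluorine there, C2-C8 has covered 11% of the way to its product bond order at the transition state of the fluoro member, and C6-C9 has covered 53% of the way to its product bond order. The transition state is early in all four members.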